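What has to happen to the bonds in `c1ccc(/[CH:7]=[CH:1]/[CH:5]=[CH:2]\[CH:9]=[CH2:6])nc1>>c1ccc([C@@H:7]2[CH2:6][CH:9]=[CH:2][CH:5]=[CH:1]2)nc1`, and how high is the barrier of this step?

As drawn, from left to right, this step is a 6 pi electrocyclic ring closure.

One new bond has to be made, C6-C7, and no bond is lost outright. C6 and C7 are the two ends of an open chain of six carbons, which runs C7, C1, C5, C2, C9, C6. The reactant `[CH2:6]=[CH:9]/[CH:2]=[CH:5]\[CH:1]=[CH:7]\c1ccccn1` carries three double bonds in that chain, C1-C7, C2-C5 and C6-C9, and they alternate with two single bonds, C1-C5 and C2-C9. C6 is a methylene end and bears two hydrogens. C7, the other end, bears one hydrogen and a pyridine ring, joined through the ring carbon next to the nitrogen. C1, C5, C2 and C9 each bear one hydrogen, so the pyridine ring is the one substituent on the chain. The double bond C1-C7 is drawn trans, with the pyridine ring and C5 on opposite sides. The double bond C2-C5 is drawn cis, with C1 and C9 on the same side.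

As C6-C7 forms, the rest of the chain changes its bonds. C1-C7 drops to a single bond, C2-C5 drops to a single bond, and C6-C9 drops to a single bond. C9-C2 rises to a double bond, and C5-C1 rises to a double bond. The bonds of the pyridine ring stay as drawn.

The product `[CH:2]1=[CH:9][CH2:6][C@@H:7](c2ccccn2)[CH:1]=[CH:5]1` has a new six-membered carbon ring with two double bonds, in which C6 is a methylene group and C7 is a stereocentre bearing hydrogen and the pyridine ring.

Both barriers are electronic energies in the gas phase, counted from the reactant at its lowest located minimum, on geometries from B3LYP-D3(BJ)/def2-SVP. Between B3LYP/def2-SVP and B3LYP-D3(BJ)/def2-SVP this step's barrier moves by -3.1 kcal/mol: from 32.6 kcal/mol to 29.5 kcal/mol. The 171 steps of its class computed alike show -1.5 kcal/mol in the median for that change, eight of ten between -3.3 kcal/mol and -1.0 kcal/mol: this step lies inside that span. A next step of this class computed alike: its barrier at B3LYP/def2-SVP plus the class's median, give or take 1.8 kcal/mol, is what to expect at B3LYP-D3(BJ)/def2-SVP: it held in eight of ten or more of these steps. For this step too the sum came within the allowance: 31.1 kcal/mol, 1.6 kcal/mol from its barrier at B3LYP-D3(BJ)/def2-SVP.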